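`[H]/[N:7]=[C:1]1/[CH:8]=[C:9](N)N[C:3]1=C`

Picture the forecaster looking at the two drawings for the first time. The forecaster thought of a ring contraction, with C3 wandering from one carbon of the ring to another. You can check the bookkeeping yourself on the labelled reaction, `[H]/[N:7]=[C:1]1/[CH:8]=[C:9](N)N[C:3]1=C>>C=[C:3]1N[C:9]1(N)[CH:8]=[C:1]=[NH:7]`. The reactant `[H]/[N:7]=[C:1]1/[CH:8]=[C:9](N)N[C:3]1=C` is a ring of five atoms. C3 carries the methylene group outside the ring and sits between C1 and the ring nitrogen. C1 carries the imine nitrogen N7, C8 comes next, and C9 bears the amino group and is joined to the same ring nitrogen. In the product `C=[C:3]1N[C:9]1(N)[CH:8]=[C:1]=[NH:7]`, C3, C9 and that nitrogen make a ring of three atoms, and C8, C1 and N7 hang from C9 as a chain.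

Which bonds have to change? C3-C1 breaks and C9-C3 forms. The reacting atoms C1, C8, C9 and C3 make up a ring of four atoms at the saddle point.

Now the reasoning. The forecaster judged the reactant to be a comfortable conjugated ring. It thought that the product pays twice, once for its small ring and once for its cumulated chain. From that cost the forecaster inferred that the transition state should look like the product. What would that mean for the two distances? The forecaster expected the new bond to be well on its way and the old one to be stretched beyond a normal single bond. It reasoned that C1 and C9 stand some way apart in the ring, so a bridging C3 could not be close to both. The forecaster thought that the amino group on C9 and the lone pair of the ring nitrogen would help somewhat, but that they could not offset the cost of the small ring. Because an imine and an enamine would both have to be disrupted in one shift, the forecaster expected a high barrier.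

So much for reasoning from the drawings. Turn to the geometry, and start with the new bond. The optimised saddle point has C9-C3 measuring 1.95 Å at the transition state, on the way to C9-C3 measuring 1.46 Å at the product end of the path. On this distance, the blind forecast of 1.90 Å for C9-C3 at the transition state is 0.05 Å shorter than the calculated value and counts as a hit.

And the old bond? It starts with C3-C1 measuring 1.52 Å at the reactant end of the path, and the saddle point shows C3-C1 measuring 2.59 Å at the transition state. The forecast of 2.10 Å for C3-C1 is 0.49 Å shorter than the calculated value.

How far along is each bond in electronic terms? One convention before you read on: the bond orders are of Wiberg's kind, in the IAO basis and the charges are IAO charges, at B3LYP-D3(BJ)/def2-SVP. In the calculation, C3-C1 has covered 87% of the way to its product bond order at the transition state, while C9-C3 has covered 43% of the way to its product bond order. The matching values are a C3-C1 bond order of 0.13 and a C9-C3 bond order of 0.42. The chain is taking shape as well, with a C1-C8 bond order of 1.63 and a C1-N7 bond order of 2.09. On average the two forming and breaking bonds stand at 65% of their change in bond order. As to where the saddle point lies on the path, the blind forecast that the transition state would be late holds: the transition state is late.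

What moves at the top of the path? The structure has a single imaginary frequency of 479i cm-1, and C9-C3 makes up 61% of the stretching of the two forming and breaking bonds in the imaginary mode.

That leaves the energies, and you need the convention here too: unless something else is named, an energy here is an electronic energy at ωB97M-V/def2-TZVP on geometries from B3LYP-D3(BJ)/def2-SVP in the gas phase, and a barrier is counted from the minimum at the reactant end of the path. The two ends of the path are separated by a 57.6 kcal/mol reaction energy in electronic energy between the minima at the two ends of the path at ωB97M-V/def2-TZVP//B3LYP-D3(BJ)/def2-SVP in the gas phase. How high is the climb itself? The computed path has a barrier of 92.5 kcal/mol in electronic energy above the minimum at the reactant end of the path at ωB97M-V/def2-TZVP//B3LYP-D3(BJ)/def2-SVP in the gas phase. For this height, the blind forecast of 55.0 kcal/mol for the barrier in electronic energy above the minimum at the reactant end of the path at ωB97M-V/def2-TZVP//B3LYP-D3(BJ)/def2-SVP in the gas phase lies 37.5 kcal/mol under the calculated value.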